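I start from the drawn reactant, `[H]/N=C(/C)N(C)[C:7](=C)[N+:2]#[C-:8]`. C7 is a vinylic carbon. It carries a terminal methylene group through a double bond, an amidine nitrogen that also bears a methyl group, and the isocyanide group. The isocyanide is attached through N2, which has a formal positive charge. C8 is the terminal carbon and has the formal negative charge.

Now the product, `[H]/N=C(/C)N(C)[C:7](=C)[C:8]#[N:2]`. The same two atoms are there, turned round. C8 is now the atom attached to C7, and N2 is terminal. The formal charges are gone. That fixes the bond changes. C7-N2 breaks. C7-C8 forms. The triple bond between N2 and C8 is drawn triple on both sides. The amidine part and the methylene group are drawn the same on both sides. This is an isocyanide turning into a nitrile, all inside one molecule.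

The saddle point and the two minima beside it were optimised once, at B3LYP-D3(BJ)/def2-SVP. The other levels are single points on those structures.

What is open? How high is the barrier at the geometry's own level? What does each of the other levels give for it? What does the dispersion term do to it?

I fix the convention before any energy: unless something else is named, an energy here is an electronic energy at B3LYP-D3(BJ)/def2-SVP in the gas phase, and a barrier is counted from the minimum at the reactant end of the path.

I take the barrier across the levels in one go: the barrier in electronic energy above the minimum at the reactant end of the path in the gas phase, always with the saddle point and the minima on both sides as optimised at B3LYP-D3(BJ)/def2-SVP, comes to 38.2 kcal/mol at B3LYP-D3(BJ)/def2-SVP, 37.9 kcal/mol at B3LYP/def2-SVP, 33.4 kcal/mol at M06-2X/def2-TZVP and 32.4 kcal/mol at ωB97M-V/def2-TZVP.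

The reaction energy is a separate matter. For the geometry's own level I note a reaction energy in electronic energy between the minima at the two ends of the path at B3LYP-D3(BJ)/def2-SVP in the gas phase that comes to -17.5 kcal/mol. Leaving out the dispersion term, the result is a reaction energy in electronic energy between the minima at the two ends of the path at B3LYP/def2-SVP//B3LYP-D3(BJ)/def2-SVP in the gas phase that comes to -17.8 kcal/mol. Next I write down a reaction energy in electronic energy between the minima at the two ends of the path at M06-2X/def2-TZVP//B3LYP-D3(BJ)/def2-SVP in the gas phase that comes to -17.3 kcal/mol. The fourth entry is a reaction energy in electronic energy between the minima at the two ends of the path at ωB97M-V/def2-TZVP//B3LYP-D3(BJ)/def2-SVP in the gas phase that comes to -17.6 kcal/mol.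

Now the shifts of the barrier, in the same order. On dispersion, at B3LYP-D3(BJ)/def2-SVP, in electronic energy, the D3(BJ) dispersion term moves the barrier, counted from the minimum at the reactant end of the path, by 0.3 kcal/mol, which counts as about the same. Then the next level: going from B3LYP-D3(BJ)/def2-SVP to M06-2X/def2-TZVP//B3LYP-D3(BJ)/def2-SVP, in electronic energy in the gas phase, lowers the barrier, counted from the minimum at the reactant end of the path, by 4.8 kcal/mol. And the remaining one: going from B3LYP-D3(BJ)/def2-SVP to ωB97M-V/def2-TZVP//B3LYP-D3(BJ)/def2-SVP, in electronic energy in the gas phase, lowers the barrier, counted from the minimum at the reactant end of the path, by 5.8 kcal/mol.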